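Which groups sit on the reacting atoms, and what must change there? The reaction as drawn is `Fc1cccc([CH2:9][OH:3])c1.C[C:5](CF)=[O:7]>>Fc1cccc([CH:9]=[O:3])c1.C[C@H:5](CF)[OH:7]`. C9 carries a fluorinated benzene ring, the oxygen O3 and the hydrogen H9, while O3 carries H3. C5 carries a methyl group and a fluoromethyl group, and it is doubly bonded to O7. The bonds H9-C5 and H3-O7 form; H9-C9 and O3-H3 break. C9-O3 rises to a double bond and C5-O7 drops to a single bond. The step drawn here, read from left to right, is an uncatalysed transfer of two hydrogens from an alcohol to a carbonyl group.

What might the structures alone lead one to anticipate? The forecaster pictured H9 moving as a hydride and H3 moving as a proton in one cyclic event. The forecaster reasoned that both transfers would cost energy in that cyclic geometry. It thought no Lewis acid would be there to polarise the carbonyl. The ring on C9 should help a little. The meta fluorine should counteract that slightly. The forecaster reasoned that the fluoromethyl group would make C5 a somewhat better hydride acceptor. The forecaster concluded that the barrier would stay below what unactivated partners would need. The forecaster reasoned that oxidising a primary alcohol would normally cost more than reducing a ketone would return. Conjugation of the aldehyde with the ring should push the energy down. The fluoromethyl group should do the same by making the reduction more rewarding. The forecaster expected a step close to thermoneutral and slightly exothermic.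

Before any height can be named, its terms must be fixed: the setting, unless another is named: electronic energy, ωB97M-V/def2-TZVP//B3LYP-D3(BJ)/def2-SVP, the gas phase, with a barrier measured from the separated molecules. How high, then, is the saddle point? The calculation finds a 26.7 kcal/mol barrier above the separated molecules, in electronic energy at ωB97M-V/def2-TZVP//B3LYP-D3(BJ)/def2-SVP in the gas phase. On the height of the climb, the blind forecast of 36.0 kcal/mol for the barrier in electronic energy above the separated molecules at ωB97M-V/def2-TZVP//B3LYP-D3(BJ)/def2-SVP in the gas phase proved 9.3 kcal/mol too high.

But which kind of energy is meant? Zero-point energy comes first, and with it the saddle point stands at a 24.1 kcal/mol barrier above the separated molecules, in electronic energy with zero-point energy at ωB97M-V/def2-TZVP//B3LYP-D3(BJ)/def2-SVP in the gas phase. Enthalpy brings a 23.3 kcal/mol barrier above the separated molecules, in enthalpy at ωB97M-V/def2-TZVP//B3LYP-D3(BJ)/def2-SVP in the gas phase. Free energy brings a 37.3 kcal/mol barrier above the separated molecules, in free energy (harmonic, 1 atm) at ωB97M-V/def2-TZVP//B3LYP-D3(BJ)/def2-SVP in the gas phase. A change of standard state brings a 35.4 kcal/mol barrier above the separated molecules, in free energy (harmonic, 1 M) at ωB97M-V/def2-TZVP//B3LYP-D3(BJ)/def2-SVP in the gas phase. What of the soft vibrations? The treatment of low modes after Grimme places each vibration's entropy between that of a harmonic oscillator and that of a free rotor, closer to the rotor the softer the vibration, while zero-point energy and enthalpy stay harmonic. That treatment yields a 38.2 kcal/mol barrier above the separated molecules, in free energy (low modes after Grimme, 1 atm) at ωB97M-V/def2-TZVP//B3LYP-D3(BJ)/def2-SVP in the gas phase. Its companion on the other standard state is a 36.3 kcal/mol barrier above the separated molecules, in free energy (low modes after Grimme, 1 M) at ωB97M-V/def2-TZVP//B3LYP-D3(BJ)/def2-SVP in the gas phase.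

Does the height hang on the level of theory? Level after level on the same structures (the saddle point and the minima on both sides, from B3LYP-D3(BJ)/def2-SVP), the barrier in electronic energy above the separated molecules in the gas phase reads 16.8 kcal/mol at B3LYP-D3(BJ)/def2-SVP, 23.8 kcal/mol at M06-2X/6-31G(d), 25.6 kcal/mol at M06-2X/def2-TZVP, 25.6 kcal/mol at ωB97X-D/6-311+G(d,p) and 26.7 kcal/mol at ωB97M-V/def2-TZVP. How large is each shift? Set against B3LYP-D3(BJ)/def2-SVP, M06-2X/6-31G(d)//B3LYP-D3(BJ)/def2-SVP raises the barrier, counted from the separated molecules, by 7.0 kcal/mol; both barriers are in electronic energy in the gas phase. Next, set against B3LYP-D3(BJ)/def2-SVP, M06-2X/def2-TZVP//B3LYP-D3(BJ)/def2-SVP raises the barrier, counted from the separated molecules, by 8.8 kcal/mol; both barriers are in electronic energy in the gas phase. Finally, set against B3LYP-D3(BJ)/def2-SVP, ωB97X-D/6-311+G(d,p)//B3LYP-D3(BJ)/def2-SVP raises the barrier, counted from the separated molecules, by 8.8 kcal/mol; both barriers are in electronic energy in the gas phase.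

Where does the step lead? The path ends with a 1.9 kcal/mol reaction energy between the minima at the two ends of the path, in electronic energy at ωB97M-V/def2-TZVP//B3LYP-D3(BJ)/def2-SVP in the gas phase. A second figure is a 0.9 kcal/mol reaction energy between the minima at the two ends of the path, in electronic energy at B3LYP-D3(BJ)/def2-SVP in the gas phase. Separation of the molecules brings a -2.1 kcal/mol reaction energy between the separate, relaxed molecules of the two sides, in electronic energy at ωB97M-V/def2-TZVP//B3LYP-D3(BJ)/def2-SVP in the gas phase. The blind forecast of -2.0 kcal/mol for the reaction energy in electronic energy between the separate, relaxed molecules of the two sides at ωB97M-V/def2-TZVP//B3LYP-D3(BJ)/def2-SVP in the gas phase proved 0.1 kcal/mol too high, which counts as a hit.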